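Start with the ring: four carbons, one of them a ketone carbon, and one double bond. In `CCO[C@@H:7]1[C:2](=O)[CH:6]=[C:3]1OC` the carbonyl carbon is C2. Its two ring neighbours are C6, which carries one hydrogen, and C7, which carries one hydrogen and the ethoxy group. The fourth ring atom is C3: it is joined to C6 by the double bond and to C7 by a single bond, and it carries the methoxy group. So the two ether oxygens sit on neighbouring ring carbons, and the ethoxy oxygen sits on the carbon bonded to the carbonyl carbon. C7 is also the one stereocentre.

The whole step as drawn is `CCO[C@@H:7]1[C:2](=O)[CH:6]=[C:3]1OC>>CCO/[CH:7]=[C:3](/OC)[CH:6]=[C:2]=O`. What has to go? The product has no ring, and one ring bond is missing from it: the single bond between the carbonyl carbon and the ethoxy-bearing carbon. C2-C7 breaks. That leaves an open chain of four carbons, in the order C7, C3, C6, C2. Note to self: every pair of atoms bonded in the product is already bonded in the reactant, so the rest of the change is a redrawing of the bonds along this chain. C3-C7 rises to a double bond. C6-C3 drops to a single bond. C2-C6 rises to a double bond. C2 now has two double bonds, one to oxygen and one to C6, so that end of the chain is a ketene. The substituents stay put: ethoxy on C7, methoxy on C3, and C6 and C7 each keep their hydrogen. The stereocentre at C7 is gone in the product. Reactant and product are isomers.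

How high is the barrier of this ring opening?

Each number in a solvent rests on single points at the gas-phase geometries, in electronic energy at B3LYP-D3(BJ)/def2-SVP, and is set against the gas phase; the barrier is counted from the minimum at the reactant end of the path; up to 0.5 kcal/mol counts as about the same. The calculation gives the ring opening a barrier of 30.7 kcal/mol in the gas phase. With the conductor-like model, acetonitrile raises the barrier by 2.3 kcal/mol; toluene raises it by 1.3 kcal/mol. With SMD, acetonitrile raises the barrier by 2.7 kcal/mol; toluene raises it by 1.8 kcal/mol. The conductor-like model and SMD lie within 0.5 kcal/mol of each other in the barrier, for each solvent. The charges are IAO charges. The labelled atoms are the four ring carbons as drawn, namely the carbonyl carbon C2, the ring carbon C6 with its hydrogen, the methoxy-bearing C3 and the ethoxy-bearing C7; C2-C7 breaks, C3-C7 and C2-C6 rise to double bonds, and C6-C3 drops to a single bond. At the transition state the labelled atoms bear 0.16 e more charge, signs aside, than at the reactant end of the path. Take 100 steps computed alike whose labelled atoms bear over 0.10 e more charge, signs aside, at the transition state: acetonitrile in the conductor-like model lowers the barrier in 64 of them, leaves it about the same in 20 and raises it in 16; this step is among the 16 with the higher barrier; in SMD acetonitrile raises this step's barrier.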